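Student: In this step a small ring opens; which bonds change, between which atoms, and what barrier does the calculation give for it?

Tutor: Begin with what is drawn, `CC(=O)OC[C:6]1=[N:5][C@H:9](C)[CH2:4]1>>CC(=O)OC[C:6](/[N:5]=[CH:9]/C)=[CH2:4]`, and read the groups off it: C6 carries a methylene group whose oxygen belongs to an acetate ester, C9 carries a methyl group and one hydrogen, and C4 carries two hydrogens.

As drawn, from left to right, this step is a four-electron ring opening of a 1-azetine.

The reactant, `CC(=O)OC[C:6]1=[N:5][C@H:9](C)[CH2:4]1`, is a four-membered ring that holds one carbon-nitrogen double bond. Going round it, C6 is doubly bonded to N5, N5 is singly bonded to C9, C9 is bonded to C4, and C4 closes the ring at C6. C9 is the one stereocentre in the molecule, and it stands next to the ring nitrogen. C6 has no hydrogen; the ester side chain is its sole substituent outside the ring. The ester takes no part in the bond changes: its carbonyl group, its oxygen and its methylene link appear on both sides of the arrow as they are. Reactant and product are isomers.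

Four bonds change in the step. C4-C9 breaks, and the ring is opened. C6-N5 drops to a single bond. C4-C6 rises to a double bond, and N5-C9 rises to a double bond.

The product, `[CH2:4]=[C:6](COC(C)=O)/[N:5]=[CH:9]/C`, is an open chain. C4 is now a methylene end, and C9, no longer a stereocentre, bears its methyl group, one hydrogen and the new double bond to N5. The two double bonds are linked through the C6-N5 single bond.

Barriers from the reactant at its lowest located minimum, in electronic energy, in the gas phase, on geometries optimised at B3LYP-D3(BJ)/def2-SVP.

At B3LYP/def2-SVP this step's barrier is 31.7 kcal/mol, at B3LYP-D3(BJ)/def2-SVP 31.6 kcal/mol: a move by -0.1 kcal/mol.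

That move has a median of -0.3 kcal/mol in its class (328 steps computed alike) and runs from -1.3 kcal/mol to +0.3 kcal/mol in eight of ten: this step lies inside that span.

Between B3LYP/def2-SVP and B3LYP-D3(BJ)/def2-SVP the class's median move is small, -0.3 kcal/mol: on a next step of this class computed alike it is the allowance that counts: 1.0 kcal/mol around the barrier at B3LYP/def2-SVP with the median added, as in eight of ten or more of these steps.

For this step the sum is 31.4 kcal/mol and the barrier at B3LYP-D3(BJ)/def2-SVP 31.6 kcal/mol: 0.2 kcal/mol apart, within the allowance.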